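`C[C:6]1=[C:4](F)[CH2:8][C:1](=[O:7])[CH2:5]1>>C[C:6]([C:4](F)=[CH2:8])=[CH2:5].[C-:1]#[O+:7]`

`C[C:6]1=[C:4](C2CCCC2)[CH2:8][C:1](=[O:7])[CH2:5]1>>C[C:6]([C:4](C1CCCC1)=[CH2:8])=[CH2:5].[C-:1]#[O+:7]`

One class holds both reactions shown: taken from left to right as drawn, either one is a cheletropic loss of carbon monoxide from a cyclic ketone to a diene.

One group separates the two: the fluoro member carries a fluorine atom on C4, and the cyclopentyl member carries a cyclopentyl ring there, bonded through one of its ring carbons. The left-hand side of each is a single molecule, a five-membered cyclic ketone with one double bond in the ring. The right-hand side of each is two molecules: an open-chain diene and carbon monoxide, which is made up of C1 and O7.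

The bond changes are the same for both members. C8-C1 breaks and C5-C1 breaks, so the ring is gone. C1-O7 is a double bond on the left and is drawn as a triple bond on the right. C4-C6 drops to a single bond. C8-C4 rises to a double bond, and so does C6-C5. No pair of atoms unbonded on the left is bonded on the right.

On the left, the changed group stands on C4, an atom whose bonds change, with C8 between C4 and C1. On the right, it stands on C4 of the diene, where C4 is doubly bonded to C8 and singly bonded to C6.

A reaction energy is, for both members, the difference between the separate, relaxed molecules of the two sides, left-hand side subtracted from right-hand side; the four numbers rest on the structures optimised in the gas phase; the reaction energies compared are electronic ones, from the single level B3LYP-D3(BJ)/def2-SVP; lower means further towards the negative; at 1.0 kcal/mol or less apart, two reaction energies are too close to call.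

In the gas phase the fluoro member shows a reaction energy of 28.2 kcal/mol, the cyclopentyl member one of 32.9 kcal/mol; the difference comes to 4.7 kcal/mol, and the lower value belongs to the fluoro member.

In a conductor-like polarizable continuum model of toluene, 29.4 kcal/mol is computed as the reaction energy of the fluoro member, 34.2 kcal/mol as that of the cyclopentyl member: the fluoro member is lower in reaction energy by 4.8 kcal/mol.

Subtracting the fluoro member's reaction energy from the cyclopentyl member's gives the energy of a formal exchange: the cyclopentyl member's reaction forwards, the fluoro member's backwards.

On going from the gas phase to the conductor-like model of toluene the reaction energy of the fluoro member shifts by +1.2 kcal/mol, the one of the cyclopentyl member by +1.3 kcal/mol: the difference goes from +4.7 kcal/mol to +4.8 kcal/mol, a change of 0.1 kcal/mol.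

The count for this class covers 320 pairs built from 264 reactions: 0.2 kcal/mol is the median size of a difference's change, 1.3 kcal/mol that of a reaction energy's shift; in eight pairs out of ten the change is 0.4 kcal/mol or less; a lower member can be named in the gas phase in 192 pairs: in the conductor-like model of toluene the same member is lower in 178, the other in none, and the call is too close in 14; that count includes this pair.

For one more pair from the class, take the difference in the conductor-like model of toluene to be its value in the gas phase: within 0.4 kcal/mol of that value eight times out of ten; the ranking is kept in 178 of 192 ranked pairs; for a single reaction energy the median shift is 1.3 kcal/mol, two times the difference's 0.2 kcal/mol or more; whether the continuum model is right in itself, these counts do not say.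

This pair: a change of 0.1 kcal/mol in the difference, within the 0.4 kcal/mol that covers eight pairs in ten; the fluoro member stays the lower member, in the gas phase and in the conductor-like model of toluene.

How often such an estimate holds was counted on some computed cases of the class; for further cases it may hold less often.

The gas-phase reaction energies are better taken from ωB97M-V/def2-TZVP, which on the same geometries gives +23.1 kcal/mol for the fluoro member and +27.4 kcal/mol for the cyclopentyl member.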